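`CC[C:7]1=[C:5](OC)[C@H:8]2CC[C@@H:1]1[C:2]2=[O:3]>>CC[C:7]1=[CH:1]CC[CH:8]=[C:5]1OC.[C-:2]#[O+:3]`

`COC(=O)O[C:7]1=[C:5](OC)[C@@H:8]2CC[C@H:1]1[C:2]2=[O:3]>>COC(=O)O[C:7]1=[CH:1]CC[CH:8]=[C:5]1OC.[C-:2]#[O+:3]`

The two reactions drawn here belong to one class: read from left to right, each is a cheletropic loss of carbon monoxide from a cyclic ketone to a diene.

The single change between the two: the ethyl member has an ethyl group on C7, and the methoxycarbonyloxy member has a methoxycarbonyloxy group there, bound to C7 through an oxygen atom. The rest of the drawing is shared, so one account does for both.

Each reactant is a bicyclic ketone with bridgehead carbons C1 and C8. Three bridges join them: the carbonyl carbon C2, which carries O3; a pair of methylene carbons; and the alkene carbons C7 and C5, double-bonded to each other. C7 is bonded to C1, and C5 is bonded to C8. C5 carries a methoxy group in both members.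

Two bonds break, C8-C2 and C1-C2, and C2 leaves with O3 as carbon monoxide. No bond forms between atoms that were unbonded in the reactant. In the remaining ring, C5-C7 drops to a single bond, while C7-C1 and C8-C5 each rise to a double bond; in the departing carbon monoxide, C2-O3 rises to a triple bond.

The changed group is on C7, which has the same three neighbours on both sides of the arrow. C7 is directly bonded to C1, one of the two carbons that break away from C2, and stands two bonds from C2 itself.

The products are carbon monoxide, the same for both members, and a six-membered ring diene made of C1, C7, C5, C8 and the two methylene carbons, with the changed group and the methoxy group on the two inner diene carbons.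

Two barriers that lie 1.0 kcal/mol or less apart count as too close to call; the geometries come from the gas phase for both media; the two barriers have the same kind of zero: the reactant at its lowest located minimum; the barriers are given in electronic energy, all of them at B3LYP-D3(BJ)/def2-SVP.

In the gas phase the barrier is 33.4 kcal/mol for the ethyl member and 36.8 kcal/mol for the methoxycarbonyloxy member; between the two lies a gap of 3.4 kcal/mol, the ethyl member being the lower.

The ethyl member comes to a barrier of 34.6 kcal/mol in a conductor-like polarizable continuum model of toluene, the methoxycarbonyloxy member to one of 36.8 kcal/mol; the ethyl member's is the lower by 2.2 kcal/mol.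

With the change of medium the ethyl member's barrier moves by +1.2 kcal/mol and the methoxycarbonyloxy member's by 0.0 kcal/mol: the gap (the methoxycarbonyloxy member's barrier less the ethyl member's) goes from +3.4 kcal/mol to +2.2 kcal/mol and so moves by 1.2 kcal/mol.

Among 320 counted pairs that 264 reactions of the class form, the sizes of the moves have these medians: 1.1 kcal/mol for a barrier, 0.1 kcal/mol for a gap; for eight of ten gaps the move is 0.3 kcal/mol or less; of the 131 pairs whose gap is called in the gas phase, the order in the conductor-like model of toluene is the same in 122, the reverse in none and too close to call in 9; this pair is one of those counted.

When a further pair of the class is taken up, the estimate of the gap in the conductor-like model of toluene is the gap in the gas phase, to within 0.3 kcal/mol in eight cases of ten; a single barrier is another matter: its median move, 1.1 kcal/mol, is at least twice the gap's, 0.1 kcal/mol; how true the continuum model is lies outside these numbers.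

This pair's own move of the gap, 1.2 kcal/mol, lies beyond the 0.3 kcal/mol that covers eight cases of ten; the ethyl member has the lower barrier in the gas phase and in the conductor-like model of toluene alike: the order holds.

How often such an estimate holds was counted on some computed cases of the class; for further cases it may hold less often.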